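Question: how does the chain `C=C(/C=C/C)N(C)N` close to the four-membered ring `C=C1[CH-][C@H](C)[N@+]1(C)N`, how high is the climb, and where on the path does the transition state lie?

Begin with the groups on the reacting atoms, shown with labels in `C=[C:4](/[CH:8]=[CH:5]/C)[N:3](C)N>>C=[C:4]1[CH-:8][C@H:5](C)[N@+:3]1(C)N`. N3 carries a methyl group and an amino group and is bonded to C4. C4 also bears an exocyclic methylene group and is bonded to C8. C8 is drawn with a double bond to C5, and C5 carries a methyl group. The bond N3-C5 forms, so the ring holds four atoms: N3, C4, C8 and C5. In the product as drawn, N3 has four substituents and a positive formal charge, C8 has a negative formal charge, and C8-C5 drops to a single bond. No atom leaves and no hydrogen changes place.

What would one expect from these structures alone? The forecaster reasoned that the lone pair on N3 would have to be pulled out of its conjugation with the neighbouring double bond in order to attack. It judged that C5 would be a poor target, since no acceptor group sits on it. The forecaster argued that a small ring with separated charges, unsupported by any medium, should lie high above the neutral conjugated chain. The forecaster concluded that the transition state should therefore look like the product, with the ring almost closed and the charges developed. It reasoned that only one bond forms, so the path should go over one summit without a hidden second event. For the barrier the forecaster expected a high value, built from ring closure, charge separation and lost conjugation.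

Now the path itself, under two conventions. For the energies, the level is B3LYP-D3(BJ)/def2-SVP in the gas phase and the energies are given in electronic energy, unless something else is named; a barrier is counted from the minimum at the reactant end of the path. For the bonds, by bond order is meant the Wiberg bond order in the IAO basis.

Look at the distance between N3 and C5 at the start of the bond changes: at 4% of the stretch of the path in which the bonds change the electronic energy at B3LYP-D3(BJ)/def2-SVP in the gas phase is 43.6 kcal/mol above the minimum at the reactant end of the path, with N3-C5 at 2.36 Å (bond order 0.06). The next thing to ask is where the summit stands, and the transition state lies at 64% of the stretch of the path in which the bonds change. The calculation gives there a barrier of 62.4 kcal/mol in electronic energy above the minimum at the reactant end of the path at B3LYP-D3(BJ)/def2-SVP in the gas phase. A second level on the same geometry gives a barrier of 62.5 kcal/mol in electronic energy above the minimum at the reactant end of the path at ωB97M-V/def2-TZVP//B3LYP-D3(BJ)/def2-SVP in the gas phase. Then turn to the same distance and its bond order at the product end: at 100% of the stretch of the path in which the bonds change the electronic energy at B3LYP-D3(BJ)/def2-SVP in the gas phase is 57.8 kcal/mol above the minimum at the reactant end of the path, with N3-C5 at 1.62 Å (bond order 0.82).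

On the height: the blind forecast of 48.0 kcal/mol for the barrier in electronic energy above the minimum at the reactant end of the path at B3LYP-D3(BJ)/def2-SVP in the gas phase came out 14.4 kcal/mol too low. On the place of the summit: the blind forecast that the transition state would be late holds: judged by how far the bond changes have come, the transition state is late. On the course of the path: the forecast that the path would run in one stage holds: along the path the bonds change in one stage.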